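What lies in front of the eye at the outset is `CC(=O)[N:9]([CH:7]=[O:4])[CH3:2]>>CC(=O)/[N:9]=[CH:7]/[O:4][CH3:2]`. The forecaster reasoned that the heart of the step would be a methyl group moving from nitrogen to oxygen.

The drawing settles which atoms are involved. In the reactant C2 sits on N9, and N9 also carries an acetyl group and the formyl group with C7 and O4. In the product C2 sits on O4. So C2-O4 forms and C2-N9 breaks, while N9-C7 rises to a double bond and C7-O4 drops to a single bond.

What would such a shift cost, and what would its saddle point look like? The forecaster reasoned that a saturated carbon crossing N9, C7 and O4 in one move would need a ring of four atoms with C2 as the bridge. It thought that C2 would have only one orbital to share between the bond being broken and the bond being made. It also thought that the acetyl group on N9 would do little to help. The forecaster concluded that the shift would rank among the costliest rearrangements of a single molecule. The forecaster assumed that the product would lie above the reactant and that the transition state would be late. It expected C2-N9 to be stretched and C2-O4 to be the shorter of the two at the transition state.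

Each of these claims needs its own number, and the height of the climb comes first. On the convention of this text, barriers are counted from the minimum at the reactant end of the path; unless something else is named they are given in electronic energy, in the gas phase, at B3LYP-D3(BJ)/def2-SVP. For this shift the calculation gives a barrier in electronic energy above the minimum at the reactant end of the path at B3LYP-D3(BJ)/def2-SVP in the gas phase that comes to 74.0 kcal/mol. The blind forecast of 68.0 kcal/mol for the barrier in electronic energy above the minimum at the reactant end of the path at B3LYP-D3(BJ)/def2-SVP in the gas phase lies 6.0 kcal/mol under the calculated value.

How far apart do the two ends of the path lie? The computed answer is a reaction energy in electronic energy between the minima at the two ends of the path at B3LYP-D3(BJ)/def2-SVP in the gas phase that comes to 20.2 kcal/mol.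

Next come the two bonds at the migrating carbon, and a claim about a stretched bond needs a starting value. The bond that breaks begins at a C2-N9 distance of 1.46 Å at the reactant end of the path and stands at a C2-N9 distance of 2.20 Å at the transition state. The forecast of 2.08 Å for C2-N9 is 0.12 Å shorter than the calculated value and counts as a hit. The bond that forms settles at a C2-O4 distance of 1.43 Å at the product end of the path, and the saddle point has a C2-O4 distance of 2.08 Å at the transition state. The forecast of 1.96 Å for C2-O4 is 0.12 Å shorter than the calculated value and counts as a hit.

Distances leave one question open, and a measure of bonding has to be fixed for it: the bond orders are of Wiberg's kind, in the IAO basis and the charges are IAO charges. Does charge move during the shift? N9 carries -0.17 e on N9 at the reactant end of the path and then -0.34 e on N9 at the transition state. The migrating carbon has -0.29 e on C2 at the reactant end of the path and then -0.20 e on C2 at the transition state. The oxygen that receives it has -0.42 e on O4 at the reactant end of the path and then -0.41 e on O4 at the transition state.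

What does the bonding look like at the saddle point? The two bonds at the migrating carbon show a bond order of 0.40 for C2-N9 and a bond order of 0.40 for C2-O4. Within the central unit the optimised structure has a bond order of 1.45 for N9-C7 and a bond order of 1.49 for C7-O4.

How much of each change has been made by then? C2-N9 has made 59% of its change in bond order, and C2-O4 has made 42% of its change in bond order. C2-N9 is further along than C2-O4 at the transition state. On average the two forming and breaking bonds stand at 51% of their change in bond order at the transition state. The two changes are related by a synchronicity of 0.83 at the transition state. Along the path the bonds change in one stage.

As to where the saddle point lies on the path, the blind forecast that the transition state would be late does not hold: the transition state is central.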